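`COc1ccc(-c2ccc3oc(=O)c([C:1](C)=[O:5])cc3c2)cc1.[RuH2:6]<-1<-2(<-[NH:4](CC[P]2(C)C)CC[P]1(C)C)<-[C-]#[O+]`

A: On both sides of the step the methoxyphenyl group, the lactone ring system and the methyl group on C1 stay in place, and Ru6 keeps its unnamed hydride.

B: Show me the whole step.

A: `COc1ccc(-c2ccc3oc(=O)c([C:1](C)=[O:5])cc3c2)cc1.[RuH2:6]<-1<-2(<-[NH:4](CC[P]2(C)C)CC[P]1(C)C)<-[C-]#[O+]>>COc1ccc(-c2ccc3oc(=O)c([C@H:1](C)[O-:5])cc3c2)cc1.[RuH+:6]<-1<-2(<-[P](C)(C)CC[NH:4]1CC[P]2(C)C)<-[C-]#[O+]`

B: What does a mark from a ligand to the metal stand for?

A: An arrow in the drawing is a bond whose two electrons come from the ligand. At the start the two molecules make up one complex.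

B: What sits on the metal?

A: The ligands on Ru6 at the start include carbon monoxide and an amine pincer with two dimethylphosphino arms.

B: Whose geometries are these?

A: The source of both energies and geometries is OrbMol v2, a neural network potential.

B: And the step itself?

A: The step is the shift of a hydride from a pincer complex of ruthenium to a carbonyl group, as far as the ion pair. As drawn, C1-H6 forms, and Ru6-H6 breaks.

B: What does C1 carry at the end?

A: It carries H6, the methyl group, O5 and the lactone ring, and O5 is now an alkoxide oxygen.

B: And H6 at the end?

A: It is not drawn, but at the end H6 is still held by Ru6 as well.

B: And H4?

A: H4 stays on N4, and at the end it holds O5 in an ion pair, and its own move was not followed.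

B: The forecaster had the structures, the type of step, the method and a remark on the start, but no number. The forecaster reasoned that H6, sitting opposite the other hydride, was strongly hydridic, with the phosphine arms and the amine adding electron density and only the carbon monoxide withdrawing it. It judged that the methyl groups on phosphorus left the approach open, at little cost in crowding. It reasoned that the electron-poor lactone ring made C1 unusually electrophilic and helped to spread the growing negative charge. It expected H4 to hold O5 from the start and to tighten as charge built, giving a concerted outer-sphere approach with no prior contact between ketone and metal. It judged charge separation in the gas phase the main penalty, softened by a compact ion pair, and it counted the open site on the metal as a further cost. It therefore expected a low barrier, a product slightly uphill, and a saddle point central to slightly early.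

A: What did the calculation find for the moving hydrogen?

B: At the saddle point C1-H6 is 1.66 Å. The guess for C1-H6 at the saddle point, 1.55 Å, proved 0.11 Å too short. At the transition state Ru6-H6 is 1.74 Å. The guess for Ru6-H6 at the transition state, 1.86 Å, was 0.12 Å too long.

A: And around it?

B: O5···H4 is 1.88 Å at the transition state, and N4-H4 is 1.03 Å in the transition structure. O5-C1 is 1.25 Å at the saddle point. At the saddle point Ru6-N4 comes to 2.19 Å. The angle Ru6-H6-C1 is 141° in the transition state, and at the transition state the angle N4-H4-O5 comes to 155°. No bond lengths are given for the start and the end, as too few were checked.

A: And the energies?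

B: OrbMol v2 was fitted to ωB97M-V/def2-TZVPD; a small network taught at this level on similar steps corrected the electronic energies.

A: Where does the count start?

B: The zero is the starting minimum, with gas-phase electronic energy. The path crosses a saddle point 5.0 kcal/mol above the start. One conformer and arrangement of the partners was followed, and a lower one is not ruled out. On the barrier the forecaster gave 9.0 kcal/mol, which is 4.0 kcal/mol too high. The end lies 1.7 kcal/mol below the start. On the end minus the start the forecaster gave 3.0 kcal/mol, which is 4.7 kcal/mol too high. The electronic energies hold no zero-point energy, while a hydrogen moves in this step.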